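`CC[CH:5]=[N+:8]=[N-:4].c1cc(C[C:3]#[CH:9])co1>>CC[C@H:5]1[N:8]=[N:4][C:3](Cc2ccoc2)=[CH:9]1`

`CC(=O)[CH:5]=[N+:8]=[N-:4].c1cc(C[C:3]#[CH:9])co1>>CC(=O)[C@@H:5]1[N:8]=[N:4][C:3](Cc2ccoc2)=[CH:9]1`

As drawn, from left to right, either reaction is a 1,3-dipolar cycloaddition of a diazo compound to an alkyne.

One change separates the two drawings: the group on C5 is ethyl in the ethyl member and acetyl in the acetyl member. That group sits directly on C5, one of the reacting atoms. In the acetyl member the carbonyl carbon of the group is joined to C5; in the ethyl member a methylene carbon is. Each diazo partner is a chain of C5, N8 and N4: C5 carries one hydrogen and the group, N8 has the formal plus charge, N4 the formal minus charge. The alkyne partner is the same molecule in both members: terminal carbon C9 is triply bonded to C3, and a methylene carbon links C3 to a furan ring, which lies outside the reacting atoms. Two bonds form in each member: C5-C9 and N4-C3. C5-N8 drops to a single bond, and C9-C3 drops to a double bond. Nothing drawn breaks outright. Each product is a five-membered ring of C5, N8, N4, C3 and C9, with a double bond from N8 to N4 and another from C3 to C9; the furan-bearing methylene stays on C3, and C5 keeps its group and its hydrogen.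

Electronic energy and the gas phase hold for every barrier here; the energies at both levels rest on the geometries optimised at B3LYP-D3(BJ)/def2-SVP; the zero of both barriers is the separated molecules; no lower barrier is named where the two lie within 1.0 kcal/mol.

At B3LYP-D3(BJ)/def2-SVP one finds a barrier of 10.0 kcal/mol for the ethyl member and of 13.3 kcal/mol for the acetyl member: the ethyl member has the lower one, by 3.3 kcal/mol.

For the ethyl member the barrier at B3LYP-D3(BJ)/def2-TZVP is 12.5 kcal/mol, for the acetyl member it is 16.3 kcal/mol: the ethyl member has the lower one, by 3.8 kcal/mol.

Going from B3LYP-D3(BJ)/def2-SVP to B3LYP-D3(BJ)/def2-TZVP, the barrier of the ethyl member moves by +2.5 kcal/mol, that of the acetyl member by +3.0 kcal/mol; the gap between the two, counted as the acetyl member's barrier less the ethyl member's, changes from +3.3 kcal/mol to +3.8 kcal/mol, by 0.5 kcal/mol.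

Across 327 counted pairs of 313 reactions in this class, barriers move by 2.4 kcal/mol in the median, gaps by 0.4 kcal/mol, each taken without its sign; in eight of ten pairs the gap moves by 1.0 kcal/mol at most; the order that is called at B3LYP-D3(BJ)/def2-SVP, in 226 pairs, stands at B3LYP-D3(BJ)/def2-TZVP in 201, is turned round in 1 and is too close to call in 24; this pair is one of those counted.

Turning to a further pair of the class, carry the gap over from B3LYP-D3(BJ)/def2-SVP to B3LYP-D3(BJ)/def2-TZVP unchanged and allow 1.0 kcal/mol, which covers eight cases of ten; a barrier by itself moves by 2.4 kcal/mol in the median, at least twice as far as a gap (0.4 kcal/mol); these numbers are on the change of level alone, not on how true either level is.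

Worked on this pair: a move of 0.5 kcal/mol, within the 1.0 kcal/mol that eight of ten keep; the order of the two holds, with the ethyl member the lower at B3LYP-D3(BJ)/def2-SVP as at B3LYP-D3(BJ)/def2-TZVP.

How often such an estimate holds was counted on some computed cases of the class; for further cases it may hold less often.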